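A: Read the groups off first, in `C[C:3](=[CH:7]/[CH3:6])/[CH:4]=[CH:2]/c1ccccc1>>C/[C:3]([CH:7]=[CH2:6])=[CH:4]/[CH2:2]c1ccccc1`. On the left, C2 carries the phenyl ring, C3 carries a methyl group, and C6 is a methyl end that holds H6. C4 and C7 each bear one hydrogen. On the right, C2 is a methylene group between the phenyl ring and C4, and C6 is a methylene end.

B: Which bonds change?

A: The H6-C6 bond breaks and the H6-C2 bond forms. C6-C7 rises to a double bond, C3-C4 rises to a double bond, C7-C3 drops to a single bond and C4-C2 drops to a single bond. C3 keeps its methyl group and C2 keeps its phenyl ring on both sides of the arrow.

B: What name does the step carry?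

A: The step drawn here, read from left to right, is a [1,5]-sigmatropic hydrogen shift.

B: Where do the structures behind the energies come from?

A: The saddle point and the minima on both sides were optimised at B3LYP-D3(BJ)/def2-SVP, in the gas phase. Every other level here is a single point on those structures.

B: Then some questions stand open. How high is the barrier at the level of the geometry? What is the reaction energy there? And how far does each number differ at the other levels?

A: The convention comes first: unless something else is named, barriers are counted from the reactant at its lowest located minimum and given in electronic energy, in the gas phase, at B3LYP-D3(BJ)/def2-SVP. For this step the calculation gives a barrier of 38.2 kcal/mol above the reactant at its lowest located minimum, in electronic energy at B3LYP-D3(BJ)/def2-SVP in the gas phase. Product and reactant stand apart by a reaction energy of 7.0 kcal/mol between the reactant and the product, each at its lowest located minimum, in electronic energy at B3LYP-D3(BJ)/def2-SVP in the gas phase.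

B: Begin the others with B3LYP/6-31G(d). What does it give?

A: Its single point returns a barrier of 40.5 kcal/mol above the reactant at its lowest located minimum, in electronic energy at B3LYP/6-31G(d)//B3LYP-D3(BJ)/def2-SVP in the gas phase. For the step from end to end it returns a reaction energy of 8.1 kcal/mol between the reactant and the product, each at its lowest located minimum, in electronic energy at B3LYP/6-31G(d)//B3LYP-D3(BJ)/def2-SVP in the gas phase. In electronic energy in the gas phase, the change from B3LYP-D3(BJ)/def2-SVP to B3LYP/6-31G(d)//B3LYP-D3(BJ)/def2-SVP raises the barrier, counted from the reactant at its lowest located minimum, by 2.3 kcal/mol.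

B: Next, the levels that keep the basis set of the geometry's level. What about PBE0-D3(BJ)/def2-SVP?

A: There the step has a barrier of 36.2 kcal/mol above the reactant at its lowest located minimum, in electronic energy at PBE0-D3(BJ)/def2-SVP//B3LYP-D3(BJ)/def2-SVP in the gas phase. The two ends are separated by a reaction energy of 7.0 kcal/mol between the reactant and the product, each at its lowest located minimum, in electronic energy at PBE0-D3(BJ)/def2-SVP//B3LYP-D3(BJ)/def2-SVP in the gas phase. In electronic energy in the gas phase, the change from B3LYP-D3(BJ)/def2-SVP to PBE0-D3(BJ)/def2-SVP//B3LYP-D3(BJ)/def2-SVP lowers the barrier, counted from the reactant at its lowest located minimum, by 2.0 kcal/mol.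

B: And ωB97X-D/def2-SVP?

A: The saddle point stands at a barrier of 39.0 kcal/mol above the reactant at its lowest located minimum, in electronic energy at ωB97X-D/def2-SVP//B3LYP-D3(BJ)/def2-SVP in the gas phase. The two ends come with a reaction energy of 5.4 kcal/mol between the reactant and the product, each at its lowest located minimum, in electronic energy at ωB97X-D/def2-SVP//B3LYP-D3(BJ)/def2-SVP in the gas phase. In electronic energy in the gas phase, the change from B3LYP-D3(BJ)/def2-SVP to ωB97X-D/def2-SVP//B3LYP-D3(BJ)/def2-SVP moves the barrier, counted from the reactant at its lowest located minimum, by 0.8 kcal/mol: the two values count as about the same.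

B: That leaves one functional with two basis sets, M06-2X/6-311+G(d,p) and M06-2X/def2-TZVP. What comes from the pair?

A: The calculation with the first of them yields a barrier of 39.7 kcal/mol above the reactant at its lowest located minimum, in electronic energy at M06-2X/6-311+G(d,p)//B3LYP-D3(BJ)/def2-SVP in the gas phase. Its figure for the two ends is a reaction energy of 4.5 kcal/mol between the reactant and the product, each at its lowest located minimum, in electronic energy at M06-2X/6-311+G(d,p)//B3LYP-D3(BJ)/def2-SVP in the gas phase. In electronic energy in the gas phase, the change from B3LYP-D3(BJ)/def2-SVP to M06-2X/6-311+G(d,p)//B3LYP-D3(BJ)/def2-SVP raises the barrier, counted from the reactant at its lowest located minimum, by 1.5 kcal/mol.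

B: And the second of the pair?

A: Here the step shows a barrier of 40.5 kcal/mol above the reactant at its lowest located minimum, in electronic energy at M06-2X/def2-TZVP//B3LYP-D3(BJ)/def2-SVP in the gas phase. The two ends stand at a reaction energy of 5.2 kcal/mol between the reactant and the product, each at its lowest located minimum, in electronic energy at M06-2X/def2-TZVP//B3LYP-D3(BJ)/def2-SVP in the gas phase. In electronic energy in the gas phase, the change from B3LYP-D3(BJ)/def2-SVP to M06-2X/def2-TZVP//B3LYP-D3(BJ)/def2-SVP raises the barrier, counted from the reactant at its lowest located minimum, by 2.3 kcal/mol.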